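In `C[n:6]1[n:5][c:7](-c2ccc(C#N)cc2)[o:3][c:9]1=O>>C[N-:6][N+:5]#[C:7]c1ccc(C#N)cc1.O=[C:9]=[O:3]`, the bonds that have to break are C7-O3 and N6-C9, while C7-N5, C9-O3 and N5-N6 remain between the same atoms.

The step drawn here, read from left to right, is a loss of carbon dioxide from a 1,3,4-oxadiazol-2(3H)-one to a nitrile imine.

The reactant, `C[n:6]1[n:5][c:7](-c2ccc(C#N)cc2)[o:3][c:9]1=O`, is a five-membered ring of two nitrogens, two carbons and one oxygen. Going round it by label, N6 is bonded to N5, N5 to C7, C7 to O3, O3 to C9, and C9 to N6. Three substituents stand on this ring. N6 bears a methyl group. C7 bears a benzene ring, which carries a cyano group para to the point of attachment. C9 bears a carbonyl oxygen outside the ring; this oxygen has no label and stays on C9 in the step as drawn. The reactant carries no formal charge.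

With C7-O3 and N6-C9 broken, the ring is open at two places and falls into two fragments: one holds C9, O3 and the carbonyl oxygen, and the other holds N6, N5 and C7. In the first fragment, `O=[C:9]=[O:3]`, C9-O3 rises to a double bond, and C9 now bears two doubly bonded oxygens. The second fragment, `C[N-:6][N+:5]#[C:7]c1ccc(C#N)cc1`, is an open chain in which C7-N5 is drawn as a triple bond. There C7 bears the benzene ring with its cyano group, N5 bears a formal positive charge, and N6 bears the methyl group and a formal negative charge.

Barriers from the reactant at its lowest located minimum, in electronic energy, in the gas phase, on geometries optimised at B3LYP-D3(BJ)/def2-SVP.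

The barrier of this step: 55.7 kcal/mol at B3LYP-D3(BJ)/def2-SVP; 62.5 kcal/mol at ωB97M-V/def2-TZVP; the move, +6.8 kcal/mol.

Its class, 54 steps computed alike, has a median of +5.6 kcal/mol for that change, with eight of ten from +5.1 kcal/mol to +6.7 kcal/mol: this step lies over the upper end of that span.

The barrier at B3LYP-D3(BJ)/def2-SVP with the class's median added came within 1.1 kcal/mol of the barrier at ωB97M-V/def2-TZVP in eight of ten or more of these steps: allow for as much on a next step of the class.

For this step the sum is 61.3 kcal/mol and the barrier at ωB97M-V/def2-TZVP 62.5 kcal/mol: 1.2 kcal/mol apart, outside the allowance; with nothing added the two barriers lie 6.8 kcal/mol apart; this step is one of the 54 steps counted.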